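`Cc1ccc([C:9]([CH:1]=[CH2:8])=[N+:7]=[N-:5])cc1`

Let us stand at the board and begin with the left-hand structure. C9 carries three things: an aryl ring with a methyl group para to C9, the vinyl group through C1, and the diazo group through N7. C1 bears one hydrogen and is double-bonded to C8, a methylene end. N7, between C9 and N5, has the formal positive charge, and the terminal N5 has the formal negative charge.

We write the step out in full: `Cc1ccc([C:9]([CH:1]=[CH2:8])=[N+:7]=[N-:5])cc1>>Cc1ccc([C:9]2=[CH:1][CH2:8][N:5]=[N:7]2)cc1`.

On the right, N5 is bonded to C8, and a five-membered ring holds C9, C1, C8, N5 and N7. C8-N5 is the new bond, C1-C9 rises to a double bond, and C8-C1 and C9-N7 each drop to a single bond. The aryl ring and its methyl group keep all their bonds on both sides.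

The step drawn here, read from left to right, is a 1,5-electrocyclisation of a vinyldiazo compound to a 3H-pyrazole.

The saddle point and the minima on both sides of it were optimised at B3LYP-D3(BJ)/def2-SVP. The other two levels, ωB97M-V/def2-TZVP and ωB97X-D/def2-SVP, are single points on those same structures. How high is the barrier to closing this ring? How far does that number differ from level to level? And what becomes of the reaction energy?

For all that comes, energies are given in electronic energy at B3LYP-D3(BJ)/def2-SVP in the gas phase, unless something else is named, and a barrier is counted from the minimum at the reactant end of the path.

We take the shifts before any barrier itself. In the calculation, in electronic energy in the gas phase, the change from B3LYP-D3(BJ)/def2-SVP to ωB97M-V/def2-TZVP//B3LYP-D3(BJ)/def2-SVP moves the barrier, counted from the minimum at the reactant end of the path, by 0.9 kcal/mol, which counts as about the same. The other single-point level goes on the board next. In electronic energy in the gas phase, the change from B3LYP-D3(BJ)/def2-SVP to ωB97X-D/def2-SVP//B3LYP-D3(BJ)/def2-SVP raises the barrier, counted from the minimum at the reactant end of the path, by 2.2 kcal/mol.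

Now the barriers themselves, with the geometry's own level in front and the others in the same order. With the saddle point and the minima on both sides kept as optimised at B3LYP-D3(BJ)/def2-SVP, the barrier in electronic energy above the minimum at the reactant end of the path in the gas phase comes to 23.6 kcal/mol at B3LYP-D3(BJ)/def2-SVP, 24.5 kcal/mol at ωB97M-V/def2-TZVP and 25.8 kcal/mol at ωB97X-D/def2-SVP.

That leaves the other end of the path, the ring `Cc1ccc(C2=CCN=N2)cc1` against the open chain `C=CC(=[N+]=[N-])c1ccc(C)cc1`.

For the whole step, the calculation gives a -8.9 kcal/mol reaction energy in electronic energy between the minima at the two ends of the path at B3LYP-D3(BJ)/def2-SVP in the gas phase. Next on the board we write a -15.6 kcal/mol reaction energy in electronic energy between the minima at the two ends of the path at ωB97M-V/def2-TZVP//B3LYP-D3(BJ)/def2-SVP in the gas phase. The last entry is a -14.1 kcal/mol reaction energy in electronic energy between the minima at the two ends of the path at ωB97X-D/def2-SVP//B3LYP-D3(BJ)/def2-SVP in the gas phase.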